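The question is which bonds are made and broken in `CO/[CH:4]=[CH:8]/[CH:9]=[CH:7]/C.FC(F)(F)[CH:5]=[O:6]>>CO[C@H:4]1[CH:8]=[CH:9][C@@H:7](C)[C@@H:5](C(F)(F)F)[O:6]1`, and what barrier this step has at two levels of theory, set among the steps of its class.

The step drawn here, read from left to right, is a hetero-Diels-Alder reaction of a diene with a heterodienophile.

Two bonds have to be made, C7-C5 and C4-O6, and four bonds change their order. The diene `CO/[CH:4]=[CH:8]/[CH:9]=[CH:7]/C` is an open chain of five carbons. It holds the double bonds C8-C4 and C7-C9, both drawn trans, joined by the single bond C9-C8. Carbon C4 is one end of the diene and carries a methoxy group and a hydrogen; C7 is the other end and carries a methyl group and a hydrogen. C8 and C9 carry one hydrogen each and no other group. The heterodienophile `FC(F)(F)[CH:5]=[O:6]` is trifluoroacetaldehyde. Its double bond is C5-O6, and C5 carries a trifluoromethyl group and a hydrogen.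

The new bond C7-C5 joins the methyl-bearing end of the diene to the aldehyde carbon, and the new bond C4-O6 joins the methoxy-bearing end to the aldehyde oxygen. C8-C4 drops to a single bond, C7-C9 drops to a single bond and C5-O6 drops to a single bond, while C9-C8 rises to a double bond. No atom leaves either molecule. At the saddle point the reacting atoms form a ring of six atoms, and the transition state is endo.

The product `CO[C@H:4]1[CH:8]=[CH:9][C@@H:7](C)[C@@H:5](C(F)(F)F)[O:6]1` has a new ring running through O6, C4, C8, C9, C7 and C5. C4 now bears the methoxy group and O6, C7 bears the methyl group and C5, and C5 bears the trifluoromethyl group and O6; all three are stereocentres as drawn.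

The geometries come from B3LYP-D3(BJ)/def2-SVP; the barriers, electronic energies in the gas phase, count from the separated molecules.

-8.8 kcal/mol: by so much this step's barrier moves from B3LYP/def2-SVP, 13.3 kcal/mol, to B3LYP-D3(BJ)/def2-SVP, 4.5 kcal/mol.

In its class, 638 steps computed alike, the same change comes to -7.2 kcal/mol in the median and to between -8.9 kcal/mol and -6.0 kcal/mol in eight of ten: this step lies inside that span.

A next step of this class computed alike: its barrier at B3LYP/def2-SVP plus the class's median, give or take 1.7 kcal/mol, is what to expect at B3LYP-D3(BJ)/def2-SVP: it held in eight of ten or more of these steps.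

For this step the sum is 6.1 kcal/mol and the barrier at B3LYP-D3(BJ)/def2-SVP 4.5 kcal/mol: 1.6 kcal/mol apart, within the allowance.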